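The problem as it is set. Take the reaction `C[C:3](C)=[NH:8].O1[CH2:1][CH:4]1[CH3:7]>>C[C:3](C)([NH2:8])[CH2:1]O[CH:4]=[CH2:7]`, in which `C[C:3](C)=[NH:8]` and `[CH3:7][CH:4]1[CH2:1]O1` give the single product `[CH2:7]=[CH:4]O[CH2:1][C:3](C)(C)[NH2:8]`. How high is the barrier, and how long are the four forming and breaking bonds, C1-C3, H7-N8, C4-C1 and C7-H7, at the transition state? The convention for the answer: what follows is electronic energy at B3LYP-D3/TZVP in the gas phase wherever nothing else is named, with each barrier counted from the separate reactants, each as the data set optimised it on its own. Bond orders and charges are ours, at B3LYP-D3(BJ)/def2-SVP on the geometries of the RGD1 data set; the energies are that set's own, at B3LYP-D3/TZVP; the set assigned the saddle point to this reaction with a trained classifier, and it reports no path followed from it at a DFT level.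

I begin with the drawn structures. One reactant is an imine, with C3 doubly bonded to N8 and two methyl groups on C3. The other is a three-membered ring of oxygen, C1 and C4, with the methyl carbon C7 on C4. In the product the oxygen sits between C1 and C4, and the ring is gone.

Which bonds change? I list them. C4-C1 breaks. C1-C3 forms. C7-H7 breaks. H7-N8 forms. C4-C7 rises to a double bond. C3-N8 drops to a single bond. I count the atoms involved: H7, C7, C4, C1, C3, N8. That makes a ring of six reacting atoms at the saddle point. I commit to that shape.

How high is the climb? The forecaster reasoned that a carbon-carbon single bond of a small ring should be a poorer partner for this kind of hydrogen shift than a double bond. It reasoned that the two methyl groups on C3 would hamper the approach of C1. It thought that the hydrogen would have to come from a methyl group with nothing to help it. The forecaster argued that the gain on the product side would do little for the transition state. A barrier above that of an ordinary reaction of this kind was therefore expected.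

For the forward direction the calculation gives a 56.3 kcal/mol barrier in electronic energy at B3LYP-D3/TZVP in the gas phase (above the separate reactants, each as the data set optimised it on its own). On the barrier: the blind forecast of 56.0 kcal/mol for the barrier in electronic energy at B3LYP-D3/TZVP in the gas phase (above the separate reactants, each as the data set optimised it on its own) was 0.3 kcal/mol too low, which counts as a hit. For the two sides the calculation gives a -21.6 kcal/mol reaction energy in electronic energy at B3LYP-D3/TZVP in the gas phase (between the molecules of the two sides, each as the data set optimised it on its own). For the way back it gives a 77.9 kcal/mol reverse barrier in electronic energy at B3LYP-D3/TZVP in the gas phase (above the product as the data set optimised it on its own).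

Now the geometry. The forecaster pictured the new carbon-carbon bond as still long at the transition state. It expected the hydrogen to lie roughly between C7 and N8, with the carbon-hydrogen bond only moderately stretched.

The calculation gives a C1-C3 distance of 2.38 Å at the transition state and a C4-C1 distance of 1.74 Å. On the new carbon-carbon contact: the forecast of 2.20 Å for C1-C3 was 0.18 Å too short. For the hydrogen the calculation gives a C7-H7 distance of 1.75 Å and an H7-N8 distance of 1.09 Å. On the carbon-hydrogen bond: the forecast of 1.38 Å for C7-H7 was 0.37 Å too short.

How far has each bond come? A word on terms: by bond order is meant the Wiberg bond order in the IAO basis, by charge the IAO charge, at B3LYP-D3(BJ)/def2-SVP on the data set's geometries. On the hydrogen: C7-H7 has made 81% of its change in bond order at the transition state, and H7-N8 has made 77% of its change in bond order. On the carbon skeleton: C1-C3 has made 31% of its change in bond order, and C4-C1 has made 41% of its change in bond order. Setting hydrogen against carbon: at the transition state, C7-H7 is further along than C4-C1, and H7-N8 is further along than C1-C3 at the transition state. For the evenness of the six changes the calculation gives a synchronicity of 0.75 at the transition state.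

The answer: a barrier of 56.3 kcal/mol in electronic energy at B3LYP-D3/TZVP in the gas phase (above the separate reactants, each as the data set optimised it on its own); C1-C3 at 2.38 Å and H7-N8 at 1.09 Å and C4-C1 at 1.74 Å and C7-H7 at 1.75 Å at the transition state.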